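`CC[C:3](=[S:6])[O:9][c:2]1ccccc1`

The bond to make is C2-S6 and the bond to break is C2-O9, and a chemist reads the whole job off the drawn reaction: `CC[C:3](=[S:6])[O:9][c:2]1ccccc1>>CC[C:3]([S:6][c:2]1ccccc1)=[O:9]`. The step drawn here, read from left to right, is a 1,3 shift of an aryl group from oxygen to sulfur in O-aryl thiono compounds. Start with what stays put. The ethyl group is on C3 on both sides of the arrow, and the phenyl ring is the same ring on both sides, with C2 as the ring carbon that carries the heteroatom. C3 is bonded to O9 and to S6 in both structures as well. In the starting material S6 is the doubly bonded atom on C3 and O9 is the bridge from C3 to the ring. In the drawn end structure the two atoms have swapped those jobs: S6 is the bridge to the ring and O9 is the doubly bonded atom. Drawn that way, O9-C3 rises to a double bond and C3-S6 drops to a single bond. So the ring carbon C2 has to go across from O9 to S6, and both of those atoms stay on C3.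

For anyone planning this step, the open points are how high the barrier is, where the transition state lies, and what energy separates the two ends. The ground rules come next: what follows is electronic energy at B3LYP-D3(BJ)/def2-SVP in the gas phase, with each barrier counted from the minimum at the reactant end of the path, wherever nothing else is named. For the bonds, by bond order is meant the Wiberg bond order in the IAO basis, by charge the IAO charge.

On the climb, the atoms to keep an eye on are C2, S6 and O9: once 26% of the stretch of the path in which the bonds change lies behind, the electronic energy at B3LYP-D3(BJ)/def2-SVP in the gas phase has come to 33.3 kcal/mol above the minimum at the reactant end of the path; C2-S6 measures 2.43 Å (bond order 0.22), C2-O9 measures 1.66 Å (0.73).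

How high does a chemist have to go to get over the top? The calculation comes to a barrier that comes to 42.1 kcal/mol in electronic energy above the minimum at the reactant end of the path at B3LYP-D3(BJ)/def2-SVP in the gas phase. Alongside it stands a barrier that comes to 44.1 kcal/mol in electronic energy above the minimum at the reactant end of the path at ωB97M-V/def2-TZVP//B3LYP-D3(BJ)/def2-SVP in the gas phase.

Where does the transition state lie on the way? 49% of the stretch of the path in which the bonds change lies before the transition state. Is that transition state early, central or late? Early or late is judged here by the bond orders: on average the two forming and breaking bonds have come 54% of their way at the transition state (early under 40%, late over 60%), which makes it central; the place on the way, in per cent of the stretch, is a second measure. As for the shape of the profile, the path runs in one stage. And what do C2-S6 and C2-O9 measure around the top of the climb? Once 50% of the stretch of the path in which the bonds change lies behind, the electronic energy at B3LYP-D3(BJ)/def2-SVP in the gas phase has come to 42.1 kcal/mol above the minimum at the reactant end of the path; C2-S6 measures 2.29 Å (bond order 0.55), C2-O9 measures 1.89 Å (0.40).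

Over the top, C2, S6 and O9 are again the atoms to read: once 76% of that stretch lies behind, the energy has come to 30.3 kcal/mol; C2-S6 measures 2.12 Å (bond order 0.85), C2-O9 measures 2.12 Å (0.11).

At 76% of that stretch the path is not yet at its end: the energy there lies 39.9 kcal/mol above the minimum at the product end of the path. The whole step carries a reaction energy of -9.6 kcal/mol in electronic energy between the minima at the two ends of the path at B3LYP-D3(BJ)/def2-SVP in the gas phase.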